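Start with the groups at the reacting atoms, and read them off this drawing: `COC(=O)C[C:1]#[N+:6][S-:8].Fc1cccc([CH:9]=[O:3])c1>>COC(=O)C[C:1]1=[N:6][S:8][C@@H:9](c2cccc(F)c2)[O:3]1`. As drawn, from left to right, this step is a 1,3-dipolar cycloaddition of a nitrile sulfide to a carbonyl group.

What sits at C1? On the left, C1 carries a methylene group, and that methylene group carries the methyl ester. C1 also heads the short chain C1, N6, S8. The drawing puts a triple bond between C1 and N6, a positive formal charge on N6 and a negative formal charge on S8, and S8 is the end of the chain, bonded to N6 alone.

What is the second molecule? It is an aromatic aldehyde. Its C9 bears one hydrogen, a double bond to O3 and a benzene ring, and that ring has a fluorine meta to C9.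

Which bonds are new on the right? You can count two: C1-O3 forms, and S8-C9 forms. Which bonds are gone? None is lost outright, as you can see from the two bonds that change: C1-N6 is drawn triple on the left and double on the right, and O3-C9 drops to a single bond.

What do you have on the product side? It is one neutral molecule with no formal charges, built around a five-membered ring of C1, N6, S8, C9 and O3. C1 now has its double bond to N6 and a single bond to O3. C9 now holds four different partners, namely S8, O3, its hydrogen and the fluorinated ring, and the drawing gives one specific configuration at that centre.

The two levels differ in how the energy is computed, not in the structures: the geometries are those of B3LYP-D3(BJ)/def2-SVP; each reaction energy is taken between the separate, relaxed molecules of the two sides; all energies are electronic energies in the gas phase. This step's reaction energy is -34.0 kcal/mol at B3LYP-D3(BJ)/def2-SVP and -40.5 kcal/mol at ωB97M-V/def2-TZVP: the reaction energy shifts by -6.5 kcal/mol. Over 67 counted steps of this class, the shift has its median at -8.3 kcal/mol; -10.0 kcal/mol to -6.8 kcal/mol holds eight of ten; not among those counted, this step lies over that span. For a further step in this class, the class's rule gives that step's reaction energy at ωB97M-V/def2-TZVP as the one at B3LYP-D3(BJ)/def2-SVP less 8.3 kcal/mol, give or take 1.7 kcal/mol, that span's farthest reach from its median; the margin is on the shift between the two levels alone, not on how accurate either level is. Applied to this step, the rule turns -34.0 kcal/mol into -42.3 kcal/mol (less 8.3 kcal/mol); at ωB97M-V/def2-TZVP the calculation gives -40.5 kcal/mol, 1.8 kcal/mol away, outside the margin; the rule aside, 6.5 kcal/mol separates the value at B3LYP-D3(BJ)/def2-SVP from the value at ωB97M-V/def2-TZVP.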